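What stands on the reacting atoms of `CC(=O)[N-:4]/[N+:8](C)=[N:5]/C(F)(F)F.C[CH:3]=[CH2:9]>>CC(=O)[N:4]1[N:8](C)[N:5](C(F)(F)F)[CH2:9][C@@H:3]1C`?

The step drawn here, read from left to right, is a 1,3-dipolar cycloaddition of an azimine to an alkene.

In the first molecule, `CC(=O)[N-:4]/[N+:8](C)=[N:5]/C(F)(F)F`, a chain of three nitrogens runs N4, N8, N5. N4 carries an acetyl group and a formal negative charge. N8, the middle atom, carries a methyl group and a formal positive charge, and a double bond joins it to N5. N5 carries a trifluoromethyl group. In the second molecule, `[CH2:9]=[CH:3]C`, a double bond joins C3, which carries a methyl group and one hydrogen, to C9, a methylene end.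

Which bonds change between these atoms? Two bonds form: N5-C9 and N4-C3. N5-N8 drops to a single bond, and C9-C3 drops to a single bond.

What shape do the reacting atoms take at the saddle point? They form a ring of five atoms there, and the arrangement is endo, with the methyl group on C3 as the reference group.

What is new in the product, `CC(=O)[N:4]1[C@@H:3](C)[CH2:9][N:5](C(F)(F)F)[N:8]1C`? A saturated ring now joins N4, N8, N5, C9 and C3. The formal charges on N4 and N8 are gone, C9 is a ring methylene, and C3 is a stereocentre.

In this class two molecules meet at the saddle point; its barriers here are measured from the separated molecules, at B3LYP-D3(BJ)/def2-SVP, on that level's own geometries and harmonic frequencies, each gas ideal at 1 atm, 298.15 K. To the electronic barrier are added the changes in zero-point energy and thermal enthalpy and the entropy term, which is minus the temperature times the change in entropy. +14.9 kcal/mol: that is the correction of this step, whose barrier is 5.2 kcal/mol in electronic energy and 20.1 kcal/mol in free energy. Two molecules become one unit at the saddle point, so free motion turns into vibration: the entropy term alone comes to +14.0 kcal/mol. The class is counted over 198 steps: their median correction is +15.4 kcal/mol, and four in five of them fall between +14.1 kcal/mol and +16.4 kcal/mol; the step told here lies inside that range. To estimate a further step of this class, add 15.4 kcal/mol to its electronic barrier and expect to be within 1.3 kcal/mol, as for at least four in five counted steps. The rule's answer for this step is 20.6 kcal/mol, the calculated barrier 20.1 kcal/mol; they part by 0.5 kcal/mol: inside the margin. This step's electronic barrier is better taken from ωB97M-V/def2-TZVP, which on the same geometries gives 12.8 kcal/mol.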